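What could the forecaster see? Only the drawn structures, the list of bonds that change, and the question. No length, no bond order, no energy. I put myself in the same seat and look at the drawing.

The reactant is `[H]/N=[C:2](/[NH:7]N)[C:5](C)(C)[C:3]#N`. C2 carries an imine nitrogen, the hydrazinyl nitrogen N7 and the quaternary carbon C5. C5 carries two methyl groups and the cyano carbon C3. The products are `C[C:5](C)=[C:2]=N` and `N#[C:3][NH:7]N`. I compare the two sides. N7-C3 forms. C5-C3 breaks. N7-C2 breaks. C5-C2 rises to a double bond. So the cyano group sits on carbon in the reactant and on nitrogen in the product, and one molecule has become two. The reacting atoms C2, C5, C3 and N7 form a ring of four atoms at the transition state.

Now the forecaster's reasoning. The forecaster argued that two sigma bonds are given up, one of them in the amidine unit with some double-bond character. It reasoned that only one sigma bond and one cumulene pi bond come back. The forecaster judged the ketenimine product to be a high-energy species, so it expected the products to lie well above the reactant. From that it inferred that the transition state should look like the products, and its call was late. The forecaster thought that a four-centre exchange would have poor orbital overlap. It reasoned that the lone pair on N7 could attack the empty pi orbital of the cyano group, and that this would make the migration feasible at all. The barrier was therefore expected to be high. For the geometry, the forecaster pictured C5-C3 as strongly stretched. It expected N7-C3 to be largely made. The two methyl groups were thought to do little for the barrier.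

That is the forecast. I commit to it and turn to the calculation.

The energies are electronic energies at B3LYP-D3/TZVP in the gas phase, each side as the set optimised it, each molecule on its own: the energies and the saddle point come from the RGD1 data set, which assigned the saddle point to this reaction with a trained classifier and reports no path followed from it at a DFT level. Ours are the bond orders (Wiberg, IAO basis) and the IAO charges, at B3LYP-D3(BJ)/def2-SVP on the set's geometries.

I take the geometry before anything else. The new bond comes up, and the optimised saddle point has N7-C3 at 1.45 Å at the transition state. On this length: the forecast of 1.55 Å for N7-C3 came out 0.10 Å too long, which counts as a hit. Next I look at the bond from the quaternary carbon to the cyano carbon. Here I find C5-C3 at 2.27 Å. The forecast of 2.20 Å for C5-C3 came out 0.07 Å too short, which counts as a hit. The third bond of the ring is the one from the amidine carbon to nitrogen, and the structure shows N7-C2 at 1.60 Å.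

Lengths are one measure. Bond orders are the other. The analysis gives an N7-C3 bond order of 0.92 and a C5-C3 bond order of 0.23. For the remaining two ring bonds it gives an N7-C2 bond order of 0.73 and a C5-C2 bond order of 1.28.

How far has each bond come? In shares of the change: N7-C3 stands at 77% of its change in bond order, and C5-C3 stands at 78% of its change in bond order. The amidine bond reads differently: N7-C2 stands at 35% of its change in bond order. Averaged over the ring, the three forming and breaking bonds have made 63% of their change in bond order on average. As to the look of the saddle point, the blind forecast that the transition state would be late holds: this is a late transition state.

Now the energies. I ask about the two sides, and the computed result is a reaction energy that comes to 41.2 kcal/mol. For the back reaction there is a reverse barrier above the separate products that comes to 44.2 kcal/mol. That leaves the forward climb, for which the calculation finds a barrier of 85.4 kcal/mol above the reactant. Against that number, the blind forecast of 75.0 kcal/mol for the barrier came out 10.4 kcal/mol too low.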